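`CC[C:9](C)=[N+:7]=[N-:5].C[C:4]#[C:3]C=O`

The diazo carbon C9 of the first partner carries a methyl group and an ethyl group, and it is bonded to N7, which in turn is bonded to the terminal N5. In the second partner, the alkyne carbon C4 carries a methyl group, while the alkyne carbon C3 carries an aldehyde group. The reaction as drawn is `CC[C:9](C)=[N+:7]=[N-:5].C[C:4]#[C:3]C=O>>CC[C@:9]1(C)[N:7]=[N:5][C:4](C)=[C:3]1C=O`.

As drawn, from left to right, this step is a 1,3-dipolar cycloaddition of a diazo compound to an alkyne.

Two bonds form, C9-C3 and N5-C4, and they close a five-membered ring made up of C9, N7, N5, C4 and C3. In the same step, C9-N7 drops to a single bond and C3-C4 drops to a double bond. Both alkyl groups stay on C9, and the aldehyde group stays on C3.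

How high is the saddle point of this step? What number does the word barrier stand for, once a kind of energy and a level of theory have been named? How far do the numbers for one and the same saddle point lie apart?

Throughout, barriers are counted from the separated molecules; unless something else is named they are given in electronic energy, in the gas phase, at ωB97M-V/def2-TZVP//B3LYP-D3(BJ)/def2-SVP. Start with the bare electronic energy. The calculation gives a barrier in electronic energy above the separated molecules at ωB97M-V/def2-TZVP//B3LYP-D3(BJ)/def2-SVP in the gas phase that comes to 7.1 kcal/mol.

Zero-point energy is the vibrational energy that a molecule retains even in its lowest vibrational state. With this term included, the step shows a barrier in electronic energy with zero-point energy above the separated molecules at ωB97M-V/def2-TZVP//B3LYP-D3(BJ)/def2-SVP in the gas phase that comes to 8.4 kcal/mol. Going from electronic energy to electronic energy with zero-point energy at B3LYP-D3(BJ)/def2-SVP in the gas phase raises the barrier, counted from the separated molecules, by 1.3 kcal/mol.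

Enthalpy is the next kind. Here the step carries a barrier in enthalpy above the separated molecules at ωB97M-V/def2-TZVP//B3LYP-D3(BJ)/def2-SVP in the gas phase that comes to 7.7 kcal/mol. Going from electronic energy to enthalpy at B3LYP-D3(BJ)/def2-SVP in the gas phase moves the barrier, counted from the separated molecules, by 0.6 kcal/mol, which counts as about the same.

Free energy comes next, first with every mode treated as harmonic. The step now shows a barrier in free energy (harmonic, 1 atm) above the separated molecules at ωB97M-V/def2-TZVP//B3LYP-D3(BJ)/def2-SVP in the gas phase that comes to 22.1 kcal/mol. Going from electronic energy to free energy (harmonic, 1 atm) at B3LYP-D3(BJ)/def2-SVP in the gas phase raises the barrier, counted from the separated molecules, by 14.9 kcal/mol.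

What does the treatment of the low modes change? The step carries a barrier in free energy (low modes after Grimme, 1 atm) above the separated molecules at ωB97M-V/def2-TZVP//B3LYP-D3(BJ)/def2-SVP in the gas phase that comes to 22.1 kcal/mol. Going from electronic energy to free energy (low modes after Grimme, 1 atm) at B3LYP-D3(BJ)/def2-SVP in the gas phase raises the barrier, counted from the separated molecules, by 15.0 kcal/mol.

The standard state is the last choice of this kind. Two barriers belong here: a barrier in free energy (harmonic, 1 M) above the separated molecules at ωB97M-V/def2-TZVP//B3LYP-D3(BJ)/def2-SVP in the gas phase that comes to 20.2 kcal/mol and a barrier in free energy (low modes after Grimme, 1 M) above the separated molecules at ωB97M-V/def2-TZVP//B3LYP-D3(BJ)/def2-SVP in the gas phase that comes to 20.2 kcal/mol. Going from electronic energy to free energy (harmonic, 1 M) at B3LYP-D3(BJ)/def2-SVP in the gas phase raises the barrier, counted from the separated molecules, by 13.0 kcal/mol. Going from electronic energy to free energy (low modes after Grimme, 1 M) at B3LYP-D3(BJ)/def2-SVP in the gas phase raises the barrier, counted from the separated molecules, by 13.1 kcal/mol.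

Now the geometries stay fixed and the method of the energy calculation is varied. With the saddle point and the minima on both sides kept as optimised at B3LYP-D3(BJ)/def2-SVP, the barrier in electronic energy above the separated molecules in the gas phase comes to 2.8 kcal/mol at B3LYP-D3(BJ)/def2-SVP, 2.5 kcal/mol at PBE0-D3(BJ)/def2-SVP, 5.6 kcal/mol at PBE0-D3(BJ)/def2-TZVP and 7.1 kcal/mol at ωB97M-V/def2-TZVP. Each change can also be read as a shift. For the first of them, in electronic energy in the gas phase, the change from B3LYP-D3(BJ)/def2-SVP to PBE0-D3(BJ)/def2-SVP//B3LYP-D3(BJ)/def2-SVP moves the barrier, counted from the separated molecules, by 0.3 kcal/mol, which counts as about the same. For the second, in electronic energy in the gas phase, the change from B3LYP-D3(BJ)/def2-SVP to PBE0-D3(BJ)/def2-TZVP//B3LYP-D3(BJ)/def2-SVP raises the barrier, counted from the separated molecules, by 2.7 kcal/mol.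

Where does the step lead? It ends in the five-membered ring `CC[C@]1(C)N=NC(C)=C1C=O`. For this ring the calculation reports a reaction energy in electronic energy between the minima at the two ends of the path at B3LYP-D3(BJ)/def2-SVP in the gas phase that comes to -52.3 kcal/mol. Its counterpart is a reaction energy in electronic energy between the minima at the two ends of the path at ωB97M-V/def2-TZVP//B3LYP-D3(BJ)/def2-SVP in the gas phase that comes to -58.9 kcal/mol.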